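`CCC[C:9](/[CH:2]=[N:8]/C)=[C:1](\C)[CH3:7]`

The carbon C9 bears a propyl group and, through C9-C2, the imine carbon C2, which holds one hydrogen of its own. At the other end of the imine, N8 bears a methyl group and no hydrogen. The double bond from C9 runs to C1, and C1 bears two methyl groups. C7 is one of them, and H7 is one of the three hydrogens on C7. Read along the drawing, the atoms that matter form the chain C7, C1, C9, C2, N8, with H7 on C7 at one end and the nitrogen at the other.

The step as drawn is `CCC[C:9](/[CH:2]=[N:8]/C)=[C:1](\C)[CH3:7]>>CCC/[C:9](=[CH:2]/[NH:8]C)[C:1](C)=[CH2:7]`. Comparing the two sides, H7-N8 forms and H7-C7 breaks. In the drawing, C7-C1 rises to a double bond, C9-C2 rises to a double bond, C1-C9 drops to a single bond and C2-N8 drops to a single bond. On the right-hand side N8 carries the former H7 as well as its methyl group, and C7 is a methylene end. The propyl group on C9 and the second methyl group on C1 stay where they are. As drawn, from left to right, this step is a [1,5] sigmatropic shift of hydrogen from a methyl group, cis to the imine carbon and facing the lone pair of nitrogen, to the nitrogen of a 1-azadiene, giving a dienamine.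

Two conventions apply from here on. By bond order is meant the Wiberg bond order in the IAO basis, by charge the IAO charge. Unless something else is named, barriers are counted from the minimum at the reactant end of the path and given in electronic energy, in the gas phase, at B3LYP-D3(BJ)/def2-SVP.

The path can now be followed from the reactant end. The bonds to look at are H7-N8 and H7-C7. Once 1% of the stretch of the path in which the bonds change lies behind, the electronic energy at B3LYP-D3(BJ)/def2-SVP in the gas phase has come to 8.8 kcal/mol above the minimum at the reactant end of the path; H7-N8 measures 1.94 Å (bond order 0.05), H7-C7 measures 1.10 Å (0.89).

How high does the path climb on the way from C7 to N8? The climb amounts to a barrier of 25.2 kcal/mol in electronic energy above the minimum at the reactant end of the path at B3LYP-D3(BJ)/def2-SVP in the gas phase. Beside it stands a barrier of 29.3 kcal/mol in electronic energy above the minimum at the reactant end of the path at ωB97M-V/def2-TZVP//B3LYP-D3(BJ)/def2-SVP in the gas phase.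

Where does the transition state lie? The transition state lies at 46% of the stretch of the path in which the bonds change. How far have H7-N8 and H7-C7 changed at that point? The two forming and breaking bonds have made 53% of their change in bond order at the transition state, on average: by that measure (under 40% early, over 60% late) it is central; where it lies on the way, in per cent of the stretch, is another measure. Along the path the bonds change in one stage.

Once more the bonds to read are H7-N8 and H7-C7. Once 49% of the stretch of the path in which the bonds change lies behind, the electronic energy at B3LYP-D3(BJ)/def2-SVP in the gas phase has come to 24.9 kcal/mol above the minimum at the reactant end of the path; H7-N8 measures 1.26 Å (bond order 0.51), H7-C7 measures 1.45 Å (0.37). The point at 49% of that stretch is not the path's end: its energy stands 21.4 kcal/mol above the minimum at the product end of the path. The calculation puts the step at a reaction energy of 3.5 kcal/mol in electronic energy between the minima at the two ends of the path at B3LYP-D3(BJ)/def2-SVP in the gas phase.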